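In `N#CC[C:2](CC#N)=[S+:6][O-:5].C[C:4]#[C:9]C(F)(F)F>>C[C:4]1=[C:9](C(F)(F)F)[O:5][S:6][C:2]1(CC#N)CC#N`, two bonds have to be made, C2-C4 and O5-C9, and none of the drawn bonds has to be lost outright. C2 is the carbon that carries two cyanomethyl groups and is doubly bonded to S6; C2-S6 drops to a single bond. C4 bears the methyl group and C9 the trifluoromethyl group, and the triple bond between these two carbons becomes a double bond. C2 thus ends up joined to the methyl-bearing carbon, and O5 to the carbon with the trifluoromethyl group. The drawn product is a five-membered ring that runs through C2, S6, O5, C9 and C4. As drawn, from left to right, this step is a 1,3-dipolar cycloaddition of a sulfine (a thiocarbonyl oxide) to an alkyne.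

At the saddle point of this step, the reacting atoms C2, C4, C9, O5 and S6 form a ring of five atoms. That saddle point and the minima on both sides were optimised at B3LYP-D3(BJ)/def2-SVP in the gas phase, and every other level here is a single point on those geometries. How high is the barrier at the level that found the structures? What do the other levels make of these structures, for the barrier and for the energy of the whole step? By how much does each of those barriers stand apart from the first? Barriers are counted from the separated molecules; unless something else is named they are given in electronic energy, in the gas phase, at B3LYP-D3(BJ)/def2-SVP.

The climb to the saddle point comes out as a 13.1 kcal/mol barrier in electronic energy above the separated molecules at B3LYP-D3(BJ)/def2-SVP in the gas phase. The first of the single points assigns the step a 15.8 kcal/mol barrier in electronic energy above the separated molecules at M06-2X/6-31G(d)//B3LYP-D3(BJ)/def2-SVP in the gas phase. The second assigns it a 27.0 kcal/mol barrier in electronic energy above the separated molecules at ωB97X-D/def2-TZVP//B3LYP-D3(BJ)/def2-SVP in the gas phase.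

Now the energy of the whole step, from the two reactants to the five-membered ring. The level of the optimisation gives a -60.7 kcal/mol reaction energy in electronic energy between the separate, relaxed molecules of the two sides at B3LYP-D3(BJ)/def2-SVP in the gas phase. With the first single point the step has a -66.5 kcal/mol reaction energy in electronic energy between the separate, relaxed molecules of the two sides at M06-2X/6-31G(d)//B3LYP-D3(BJ)/def2-SVP in the gas phase. The second single point assigns it a -46.7 kcal/mol reaction energy in electronic energy between the separate, relaxed molecules of the two sides at ωB97X-D/def2-TZVP//B3LYP-D3(BJ)/def2-SVP in the gas phase.

What remains is the size of each shift in the barrier against the level of the optimisation, taken in the same order of levels. For the first single point, in electronic energy in the gas phase, the change from B3LYP-D3(BJ)/def2-SVP to M06-2X/6-31G(d)//B3LYP-D3(BJ)/def2-SVP raises the barrier, counted from the separated molecules, by 2.6 kcal/mol. For the second, in electronic energy in the gas phase, the change from B3LYP-D3(BJ)/def2-SVP to ωB97X-D/def2-TZVP//B3LYP-D3(BJ)/def2-SVP raises the barrier, counted from the separated molecules, by 13.8 kcal/mol.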